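The same two molecules stand at the start of all four paths: the diene `Cl/[CH:1]=[CH:6]/[CH:2]=[CH2:4]`, with chlorine on C1 and a methylene end at C4, and the aldehyde `C1CC1[CH:7]=[O:8]`, whose C7 carries a cyclopropyl ring. What differs between the paths has to be established at the outset. Each path joins the diene ends C1 and C4 to the aldehyde atoms C7 and O8, and a six-membered ring closes. There are two ways to pair those atoms. On the ortho paths C1-C7 and C4-O8 form, as in `Cl/[CH:1]=[CH:6]/[CH:2]=[CH2:4].C1CC1[CH:7]=[O:8]>>Cl[C@H:1]1[CH:6]=[CH:2][CH2:4][O:8][C@H:7]1C1CC1`. On the meta paths C4-C7 and C1-O8 form, as in `Cl/[CH:1]=[CH:6]/[CH:2]=[CH2:4].C1CC1[CH:7]=[O:8]>>Cl[C@H:1]1[CH:6]=[CH:2][CH2:4][C@H:7](C2CC2)[O:8]1`. On every path C7-O8, C1-C6 and C2-C4 drop to single bonds and C2-C6 rises to a double bond. Where the bonds are the same, the paths go by two names, exo and endo, and the drawn products differ in their stereochemistry. The exo meta path ends at `Cl[C@H]1C=CC[C@H](C2CC2)O1`, the endo ortho path at `Cl[C@H]1C=CCO[C@H]1C1CC1`, the exo ortho path at `Cl[C@@H]1C=CCO[C@H]1C1CC1` and the endo meta path at `Cl[C@H]1C=CC[C@@H](C2CC2)O1`. At each transition state the reacting atoms form a ring of six atoms.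

One term needs fixing for what comes next: by bond order is meant the Wiberg bond order in the IAO basis, at B3LYP-D3(BJ)/def2-SVP. Now the open questions. How long are the forming bonds at each transition state, how far have they come, and how high is each barrier? Do the barriers separate the paths at all?

Take the exo meta path. The optimised structure has C4-C7 at 2.01 Å and C1-O8 at 2.04 Å at the transition state of the exo meta path. How far has it come? The two forming bonds have made 40% of their change in bond order on average. Which new bond has come further? C4-C7 is further along than C1-O8 at the transition state of the exo meta path. What energy belongs to this structure? What follows is electronic energy at ωB97M-V/def2-TZVP on geometries from B3LYP-D3(BJ)/def2-SVP in the gas phase wherever nothing else is named, with each barrier counted from the separated molecules. This path has a 28.8 kcal/mol barrier in electronic energy above the separated molecules at ωB97M-V/def2-TZVP//B3LYP-D3(BJ)/def2-SVP in the gas phase on the exo meta path.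

Next, the endo ortho path, where the saddle point shows C1-C7 at 2.08 Å and C4-O8 at 1.96 Å at the transition state of the endo ortho path. Here, the two forming bonds have made 43% of their change in bond order on average. This path has a 27.5 kcal/mol barrier in electronic energy above the separated molecules at ωB97M-V/def2-TZVP//B3LYP-D3(BJ)/def2-SVP in the gas phase on the endo ortho path.

The exo ortho path has to be asked the same things. Its saddle point shows C1-C7 at 2.10 Å and C4-O8 at 1.95 Å at the transition state of the exo ortho path. Here, the two forming bonds have made 43% of their change in bond order on average. And the two new bonds? At the transition state of the exo ortho path, C1-C7 and C4-O8 are about equally far along. This path comes to a 28.2 kcal/mol barrier in electronic energy above the separated molecules at ωB97M-V/def2-TZVP//B3LYP-D3(BJ)/def2-SVP in the gas phase on the exo ortho path.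

That leaves the endo meta path, with C4-C7 at 1.99 Å and C1-O8 at 2.04 Å at the transition state of the endo meta path. Here, the two forming bonds have made 41% of their change in bond order on average. And its two new bonds? At the transition state of the endo meta path, C1-O8 is less advanced than C4-C7. This path has a 27.7 kcal/mol barrier in electronic energy above the separated molecules at ωB97M-V/def2-TZVP//B3LYP-D3(BJ)/def2-SVP in the gas phase on the endo meta path.

Do these barriers separate the two endo paths? The barrier in electronic energy above the separated molecules at ωB97M-V/def2-TZVP//B3LYP-D3(BJ)/def2-SVP in the gas phase of the endo meta path and that of the endo ortho path lie 0.2 kcal/mol apart, which counts as about the same. The endo ortho path and the endo meta path lie too close to name a winner. And each exo path beside its endo partner? The barrier in electronic energy above the separated molecules at ωB97M-V/def2-TZVP//B3LYP-D3(BJ)/def2-SVP in the gas phase on the exo ortho path, 28.2 kcal/mol, and that on the endo ortho path, 27.5 kcal/mol, are about the same. On the meta side, the barrier in electronic energy above the separated molecules at ωB97M-V/def2-TZVP//B3LYP-D3(BJ)/def2-SVP in the gas phase on the exo meta path, 28.8 kcal/mol, is higher than that on the endo meta path, 27.7 kcal/mol. How wide is the whole spread? The calculation finds a range of 1.3 kcal/mol between the lowest and the highest value of the barrier in electronic energy above the separated molecules at ωB97M-V/def2-TZVP//B3LYP-D3(BJ)/def2-SVP in the gas phase in the series.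

What sets the transition states apart? One question is where each stands along its path: the transition state is central in all four paths. Another is how evenly the two new bonds have grown. In rising order of the synchronicity at the transition state: the endo meta path, 0.77, and the exo meta path, 0.77, about the same; the endo ortho path, 0.95, and the exo ortho path, 0.97, about the same. The products remain to be asked about. In rising order of the reaction energy in electronic energy between the separate, relaxed molecules of the two sides at ωB97M-V/def2-TZVP//B3LYP-D3(BJ)/def2-SVP in the gas phase: the exo meta path, -29.4 kcal/mol; the endo meta path, -27.5 kcal/mol; the exo ortho path, -25.4 kcal/mol; the endo ortho path, -23.9 kcal/mol.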